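How high is the barrier of this step, and what exactly is that number counted from?

Look at the drawing first: `CCC(=O)[C:9]([CH2:6][O:7][C:5](OC)=[CH2:1])=[CH2:3]>>CCC(=O)[C:9](=[CH2:6])[CH2:3][CH2:1][C:5](OC)=[O:7]`. C5 carries a methoxy group, is joined to O7 and is double-bonded to the methylene end C1. O7 links C5 to C6, a methylene group joined to C9. C9 carries the ethyl ketone group and is double-bonded to the methylene end C3.

As drawn, from left to right, this step is a Claisen-type [3,3]-sigmatropic rearrangement of an allyl vinyl or allyl aryl ether, sulfide or amine.

Follow the atoms round the ring of six: C1-C3 forms and O7-C6 breaks, while C5-O7 rises to a double bond, C6-C9 rises to a double bond, C1-C5 drops to a single bond and C9-C3 drops to a single bond. C5 ends as the carbon of a methyl ester, and the ketone group stays on C9.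

What would one expect from these structures alone? The forecaster reasoned that a carbon-oxygen double bond would replace a carbon-carbon double bond. It also reasoned that a new carbon-carbon single bond would replace a weaker carbon-oxygen single bond. The forecaster expected the step to be clearly downhill. For the climb, the forecaster thought the acyl group on C9 would slightly slow the approach of C1 to C3, which is probably mistaken, as that group makes C3 electrophilic and should help the nucleophilic C1 to bond there. It reasoned that the extra oxygen on C5 would make the rearrangement easier than the unsubstituted case.

One saddle point can carry several barrier numbers, all correct, and we will take them in turn. Energies are given in electronic energy at ωB97M-V/def2-TZVP//B3LYP-D3(BJ)/def2-SVP in the gas phase, unless something else is named, and a barrier is counted from the reactant at its lowest located minimum.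

On that footing the calculation gives a 21.1 kcal/mol barrier in electronic energy above the reactant at its lowest located minimum at ωB97M-V/def2-TZVP//B3LYP-D3(BJ)/def2-SVP in the gas phase. The blind forecast of 27.0 kcal/mol for the barrier in electronic energy above the reactant at its lowest located minimum at ωB97M-V/def2-TZVP//B3LYP-D3(BJ)/def2-SVP in the gas phase lies 5.9 kcal/mol over the calculated value.

Now the starting point of the count. The minimum at the reactant end of the path is a zero of its own, and from it the saddle point stands at a 16.9 kcal/mol barrier in electronic energy above the minimum at the reactant end of the path at ωB97M-V/def2-TZVP//B3LYP-D3(BJ)/def2-SVP in the gas phase.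

Next comes the level of theory: with the saddle point and the minima on both sides kept as optimised at B3LYP-D3(BJ)/def2-SVP, the barrier in electronic energy above the reactant at its lowest located minimum in the gas phase comes to 17.6 kcal/mol at B3LYP-D3(BJ)/def2-SVP, 21.1 kcal/mol at M06-2X/6-311+G(d,p), 18.6 kcal/mol at PBE0-D3(BJ)/def2-SVP, 22.3 kcal/mol at ωB97X-D/def2-SVP and 21.1 kcal/mol at ωB97M-V/def2-TZVP. The same comparison can also be read as a shift. Set against B3LYP-D3(BJ)/def2-SVP, M06-2X/6-311+G(d,p)//B3LYP-D3(BJ)/def2-SVP raises the barrier, counted from the reactant at its lowest located minimum, by 3.5 kcal/mol, both in electronic energy in the gas phase. Set against B3LYP-D3(BJ)/def2-SVP, ωB97X-D/def2-SVP//B3LYP-D3(BJ)/def2-SVP raises the barrier, counted from the reactant at its lowest located minimum, by 4.7 kcal/mol, both in electronic energy in the gas phase.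

Finally, consider where the step leads. The path ends with a reaction energy in electronic energy between the minima at the two ends of the path at ωB97M-V/def2-TZVP//B3LYP-D3(BJ)/def2-SVP in the gas phase that comes to -41.1 kcal/mol. The geometry's own level has a reaction energy in electronic energy between the minima at the two ends of the path at B3LYP-D3(BJ)/def2-SVP in the gas phase that comes to -40.1 kcal/mol. The calculation also holds a reaction energy in electronic energy between the separate, relaxed molecules of the two sides at ωB97M-V/def2-TZVP//B3LYP-D3(BJ)/def2-SVP in the gas phase that comes to -37.5 kcal/mol. The blind forecast of -25.0 kcal/mol for the reaction energy in electronic energy between the separate, relaxed molecules of the two sides at ωB97M-V/def2-TZVP//B3LYP-D3(BJ)/def2-SVP in the gas phase lies 12.5 kcal/mol over the calculated value.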